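In `C[SiH:1](C)[CH2:2]/[CH:3]=[CH:9]/c1ccc([N+](=O)[O-])cc1>>C[SiH:1](C)[C@@H:9](c1ccc([N+](=O)[O-])cc1)[CH:3]=[CH2:2]`, the bond Si1-C9 forms and the bond Si1-C2 breaks. C2-C3 rises to a double bond, and C3-C9 drops to a single bond. The step drawn here, read from left to right, is a 1,3-silyl shift of an allylsilane. The silicon atom Si1 carries two methyl groups and one hydrogen atom, and it starts on the methylene end C2 of the three-carbon chain C2, C3, C9. The other end of that chain, C9, bears the nitrophenyl ring, and in the product this carbon holds silicon as well. How high does the saddle point between these two structures stand? From which point is that height counted? How far does the number move when the same geometries go to other levels, and when a continuum medium surrounds them? Where does the step end, relative to its start?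

Energies now need a convention: what follows is electronic energy at ωB97M-V/def2-TZVP on geometries from B3LYP-D3(BJ)/def2-SVP in the gas phase wherever nothing else is named, with each barrier counted from the reactant at its lowest located minimum. The calculation finds a barrier in electronic energy above the reactant at its lowest located minimum at ωB97M-V/def2-TZVP//B3LYP-D3(BJ)/def2-SVP in the gas phase that comes to 46.3 kcal/mol for this step. The minimum at the reactant end of the path is a starting point of its own, and from it the count comes out as a barrier in electronic energy above the minimum at the reactant end of the path at ωB97M-V/def2-TZVP//B3LYP-D3(BJ)/def2-SVP in the gas phase that comes to 46.3 kcal/mol.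

The next question concerns the level, with the structures left untouched. With the saddle point and the minima on both sides kept as optimised at B3LYP-D3(BJ)/def2-SVP, the barrier in electronic energy above the reactant at its lowest located minimum in the gas phase comes to 45.6 kcal/mol at B3LYP-D3(BJ)/def2-SVP, 49.2 kcal/mol at B3LYP/6-31G(d), 45.0 kcal/mol at M06-2X/6-311+G(d,p), 42.6 kcal/mol at PBE0-D3(BJ)/def2-TZVP and 46.3 kcal/mol at ωB97M-V/def2-TZVP. Each entry can also be read as a shift from the level of the geometries. On one side, going from B3LYP-D3(BJ)/def2-SVP to B3LYP/6-31G(d)//B3LYP-D3(BJ)/def2-SVP, in electronic energy in the gas phase, raises the barrier, counted from the reactant at its lowest located minimum, by 3.6 kcal/mol. On the other, going from B3LYP-D3(BJ)/def2-SVP to PBE0-D3(BJ)/def2-TZVP//B3LYP-D3(BJ)/def2-SVP, in electronic energy in the gas phase, lowers the barrier, counted from the reactant at its lowest located minimum, by 3.1 kcal/mol. A third comparison runs as follows: going from B3LYP-D3(BJ)/def2-SVP to M06-2X/6-311+G(d,p)//B3LYP-D3(BJ)/def2-SVP, in electronic energy in the gas phase, moves the barrier, counted from the reactant at its lowest located minimum, by 0.7 kcal/mol, which counts as about the same.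

Solvent shifts come last, with two continuum models for each of two media. In the first medium, going from the gas phase to a conductor-like polarizable continuum model of acetonitrile at B3LYP-D3(BJ)/def2-SVP, in electronic energy, lowers the barrier, counted from the reactant at its lowest located minimum, by 2.8 kcal/mol, and going from the gas phase to the SMD (solvation model based on density) continuum model of acetonitrile at B3LYP-D3(BJ)/def2-SVP, in electronic energy, lowers the barrier, counted from the reactant at its lowest located minimum, by 2.4 kcal/mol. In the second, going from the gas phase to a conductor-like polarizable continuum model of toluene at B3LYP-D3(BJ)/def2-SVP, in electronic energy, lowers the barrier, counted from the reactant at its lowest located minimum, by 1.4 kcal/mol, and going from the gas phase to the SMD (solvation model based on density) continuum model of toluene at B3LYP-D3(BJ)/def2-SVP, in electronic energy, moves the barrier, counted from the reactant at its lowest located minimum, by 0.6 kcal/mol, which counts as about the same.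

There remains the end of the path. The step has a reaction energy in electronic energy between the minima at the two ends of the path at B3LYP-D3(BJ)/def2-SVP in the gas phase that comes to 5.7 kcal/mol. It also has a reaction energy in electronic energy between the minima at the two ends of the path at ωB97M-V/def2-TZVP//B3LYP-D3(BJ)/def2-SVP in the gas phase that comes to 3.9 kcal/mol.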